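`FC(F)(F)O[C@H:1]1[CH2:7][C:4](c2ccccc2)=[N:6]1>>FC(F)(F)O/[CH:1]=[N:6]/[C:4](c1ccccc1)=[CH2:7]`

`c1ccc([C:4]2=[N:6][C@@H:1](c3ccncc3)[CH2:7]2)cc1>>c1ccc([C:4](/[N:6]=[CH:1]/c2ccncc2)=[CH2:7])cc1`

Read from left to right, both reactions drawn here are of one class: each is a four-electron ring opening of a 1-azetine.

Same in both: a four-membered ring of three carbons and one nitrogen, with a phenyl ring on the carbon of the ring's carbon-nitrogen double bond. The labels run alike in the trifluoromethoxy member and the 4-pyridyl member. C4 bears the phenyl ring and is double-bonded to N6. N6 is singly bonded to C1. C1 bears one hydrogen and the varied group, and it is a stereocentre. C7 is a methylene carbon bridging C1 and C4.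

The bond that breaks is the ring bond C7-C1. No bond forms between atoms that were unbonded in the reactant. Along the chain that remains, C7-C4 rises to a double bond, N6-C1 rises to a double bond, and C4-N6 drops to a single bond.

The one change is the group on C1. In the trifluoromethoxy member it is a trifluoromethoxy group, bound through its oxygen. In the 4-pyridyl member it is a 4-pyridyl ring, bound through the ring carbon opposite the pyridine nitrogen. Either way the group sits directly on a reacting atom, at one end of the breaking bond.

Both products are open chains. C7 is now a methylene end double-bonded to C4, which keeps the phenyl ring. N6 links C4 to C1 and is double-bonded to C1, which carries its hydrogen and the varied group. The stereocentre is gone, and the double bond N6-C1 is drawn with C4 and the varied group on opposite sides.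

The two barriers have one kind of zero: the reactant at its lowest located minimum; a gap is called only where it is larger than 1.0 kcal/mol; the kind of energy and the level stay the same throughout: electronic energy, at B3LYP-D3(BJ)/def2-SVP; the energies in both media rest on the geometries optimised in the gas phase.

For the trifluoromethoxy member the barrier in the gas phase is 27.1 kcal/mol, for the 4-pyridyl member it is 28.2 kcal/mol: the trifluoromethoxy member has the lower one, by 1.1 kcal/mol.

In a conductor-like polarizable continuum model of toluene the calculation gives 27.9 kcal/mol for the trifluoromethoxy member and 28.6 kcal/mol for the 4-pyridyl member; at 0.7 kcal/mol apart the two are too close to call.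

The change from the gas phase to the conductor-like model of toluene moves the trifluoromethoxy member's barrier by +0.8 kcal/mol and the 4-pyridyl member's by +0.4 kcal/mol; the gap, the 4-pyridyl member's barrier less the trifluoromethoxy member's, goes from +1.1 kcal/mol to +0.7 kcal/mol: a move of 0.4 kcal/mol.

Across 399 counted pairs of 336 reactions in this class, a gap moves by 0.2 kcal/mol in the median where a barrier moves by 0.2 kcal/mol (sizes alone), and by 0.5 kcal/mol or less in eight pairs of ten; among the 266 pairs with a called gap in the gas phase the order is the same in the conductor-like model of toluene for 256, the other way round for none and too close to call for 10; the count holds this pair too.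

Should a further pair of this class come up, carry the gap over from the gas phase to the conductor-like model of toluene unchanged and allow 0.5 kcal/mol, which covers eight cases of ten; against a gap's 0.2 kcal/mol, a barrier's own median move is 0.2 kcal/mol: no more; what is counted is how the change of medium carries through a pair, not the error of the continuum model.

This pair's own move of the gap, 0.4 kcal/mol, lies within the 0.5 kcal/mol of eight in ten; the order of the two is called in the gas phase and too close to call in the conductor-like model of toluene.

How often such an estimate holds was counted on some computed cases of the class; for further cases it may hold less often.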